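`CCC(=O)c1cccc([C:5]#[N+:2][S-:4])c1.Br[C:1]#[CH:8]>>CCC(=O)c1cccc(-[c:5]2[n:2][s:4][cH:8][c:1]2Br)c1`

`COCc1cccc([C:5]#[N+:2][S-:4])c1.Br[C:1]#[CH:8]>>COCc1cccc(-[c:5]2[n:2][s:4][cH:8][c:1]2Br)c1`

The two reactions drawn here belong to one class: read from left to right, each is a 1,3-dipolar cycloaddition of a nitrile sulfide to an alkyne.

One change separates the two drawings: the propanoyl member carries a propanoyl group on its benzene ring, a three-carbon chain joined to the ring through its carbonyl carbon, and the methoxymethyl member carries a methoxymethyl group at that ring position, a methylene joined to the ring and to a methoxy oxygen. Everything else is common to both. The ring's other substituent is the nitrile sulfide unit: C5 is bonded to a ring carbon and triple-bonded to N2, N2 bears the formal positive charge, and S4, attached to N2, bears the formal negative charge. The partner is bromoacetylene, with bromine on C1, hydrogen on C8, and a triple bond C1-C8.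

Two bonds form in both members: C5-C1 and S4-C8. No bond is drawn as breaking: C5-N2 and C1-C8 are triple bonds on the left and ring bonds on the right. The changed group stands on none of the reacting atoms and on no neighbour of one. It sits meta to the ring carbon bearing C5, and its ring carbon is three bonds from C5.

The products are five-membered isothiazole rings. Around each ring run C5, N2, S4, C8 and C1, with the aryl group on C5, bromine on C1 and hydrogen on C8. The propanoyl and methoxymethyl groups come through as drawn on the aryl ring.

At 1.0 kcal/mol or less a gap counts as too close to call; one set of geometries, from the gas phase, serves both media; the kind of energy and the level stay the same throughout: electronic energy, at B3LYP-D3(BJ)/def2-SVP; for either member a barrier is the height above the separated molecules.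

In the gas phase one finds a barrier of 9.1 kcal/mol for the propanoyl member and of 7.2 kcal/mol for the methoxymethyl member: the two lie 1.9 kcal/mol apart, and the methoxymethyl member has the lower barrier.

In a conductor-like polarizable continuum model of acetonitrile, the propanoyl member has a barrier of 11.0 kcal/mol and the methoxymethyl member one of 9.5 kcal/mol: the methoxymethyl member has the lower one, by 1.5 kcal/mol.

From the gas phase to the conductor-like model of acetonitrile the propanoyl member's barrier moves by +1.9 kcal/mol and the methoxymethyl member's by +2.3 kcal/mol; with its sign, as the methoxymethyl member's barrier less the propanoyl member's, the gap reads -1.9 kcal/mol and then -1.5 kcal/mol: a move of 0.4 kcal/mol.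

Among 312 counted pairs that 247 reactions of the class form, a single barrier moves by a median of 2.4 kcal/mol, the gap of a pair by a median of 0.2 kcal/mol, signs left aside; eight of ten gaps keep within 0.6 kcal/mol; 99 of the pairs have a gap that is called in the gas phase: in the conductor-like model of acetonitrile the order is kept in 75 of these, turned round in none and too close to call in 24; this pair is among those counted.

With a further pair of the class in view, the gap in the gas phase carries over to the conductor-like model of acetonitrile as it is, within 0.6 kcal/mol in eight cases of ten; the barriers themselves move at least twice as far: 2.4 kcal/mol in the median against 0.2 kcal/mol; what is counted is how the change of medium carries through a pair, not the error of the continuum model.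

For this pair the gap's move is 0.4 kcal/mol: within the 0.6 kcal/mol of eight in ten; the order of the two holds, with the methoxymethyl member the lower in the gas phase as in the conductor-like model of acetonitrile.

How often such an estimate holds was counted on some computed cases of the class; for further cases it may hold less often.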